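`C[CH:4]=[N+:8]=[N-:2].C/[N:7]=[CH:3]/CC(F)F`

Five atoms, C4, N8, N2, N7 and C3, make up the ring in which the bonds change in `C[CH:4]=[N+:8]=[N-:2].C/[N:7]=[CH:3]/CC(F)F>>C[C@@H:4]1[N:8]=[N:2][N:7](C)[C@@H:3]1CC(F)F`. The step drawn here, read from left to right, is a 1,3-dipolar cycloaddition of a diazo compound to an imine. In the diazo partner, C4 carries a methyl group and is bonded to N8, and N2 is the terminal nitrogen. In the imine, N7 carries a methyl group, while C3 carries a methylene joined to a difluoromethyl group. Two new bonds close the ring: C4-C3 and N2-N7. As drawn, C4-N8 drops to a single bond, and C3-N7 drops to a single bond.

How high does the saddle point of this step lie? Does it carry one barrier, or several numbers, each with its own zero and its own level of theory?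

Energies are given in electronic energy at ωB97M-V/def2-TZVP//B3LYP-D3(BJ)/def2-SVP in the gas phase, unless something else is named, and a barrier is counted from the separated molecules. For this saddle point the calculation finds a barrier in electronic energy above the separated molecules at ωB97M-V/def2-TZVP//B3LYP-D3(BJ)/def2-SVP in the gas phase that comes to 16.1 kcal/mol.

The separated molecules are one possible starting point of the count. A second lies at the complex of the two partners, the minimum at the reactant end of the path. From that minimum, the same saddle point stands at a barrier in electronic energy above the complex of the two partners at ωB97M-V/def2-TZVP//B3LYP-D3(BJ)/def2-SVP in the gas phase that comes to 20.2 kcal/mol. The gap between the two zeros can also be read at the level that produced the geometries. Counted from the complex of the two partners the barrier in electronic energy at B3LYP-D3(BJ)/def2-SVP in the gas phase is 6.6 kcal/mol higher than counted from the separated molecules. The depth of the complex is no sharp number here: in a double-zeta basis close partners borrow each other's basis functions, and that lowers both the complex and the transition state by a few kcal/mol against the separated molecules.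

The next question concerns the level of theory, with every structure left in place. Keeping the structures of the saddle point and of the minima on both sides as B3LYP-D3(BJ)/def2-SVP gave them, the barrier in electronic energy above the separated molecules in the gas phase is 12.0 kcal/mol at B3LYP-D3(BJ)/def2-SVP, 18.8 kcal/mol at B3LYP/6-31G(d), 14.8 kcal/mol at M06-2X/6-311+G(d,p), 12.4 kcal/mol at M06-2X/6-31G(d) and 16.1 kcal/mol at ωB97M-V/def2-TZVP. Each of these values can then be set against the one from the level of the geometries. Going from B3LYP-D3(BJ)/def2-SVP to B3LYP/6-31G(d)//B3LYP-D3(BJ)/def2-SVP, in electronic energy in the gas phase, raises the barrier, counted from the separated molecules, by 6.8 kcal/mol. In the second comparison, going from B3LYP-D3(BJ)/def2-SVP to M06-2X/6-311+G(d,p)//B3LYP-D3(BJ)/def2-SVP, in electronic energy in the gas phase, raises the barrier, counted from the separated molecules, by 2.8 kcal/mol. One comparison of this kind remains: going from B3LYP-D3(BJ)/def2-SVP to M06-2X/6-31G(d)//B3LYP-D3(BJ)/def2-SVP, in electronic energy in the gas phase, moves the barrier, counted from the separated molecules, by 0.4 kcal/mol, which counts as about the same.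

Two continuum media come last, each treated by two models. In the first medium, going from the gas phase to a conductor-like polarizable continuum model of acetonitrile at B3LYP-D3(BJ)/def2-SVP, in electronic energy, moves the barrier, counted from the separated molecules, by 0.9 kcal/mol, which counts as about the same, and going from the gas phase to the SMD (solvation model based on density) continuum model of acetonitrile at B3LYP-D3(BJ)/def2-SVP, in electronic energy, moves the barrier, counted from the separated molecules, by 0.3 kcal/mol, which counts as about the same. In the second medium, going from the gas phase to a conductor-like polarizable continuum model of toluene at B3LYP-D3(BJ)/def2-SVP, in electronic energy, moves the barrier, counted from the separated molecules, by 0.6 kcal/mol, which counts as about the same, and going from the gas phase to the SMD (solvation model based on density) continuum model of toluene at B3LYP-D3(BJ)/def2-SVP, in electronic energy, moves the barrier, counted from the separated molecules, by 0.4 kcal/mol, which counts as about the same.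

What remains is where the step leads: the five-membered ring of `C[C@@H:4]1[N:8]=[N:2][N:7](C)[C@@H:3]1CC(F)F`, with N7 still bearing its methyl group. The step delivers a reaction energy of -23.3 kcal/mol in electronic energy between the minima at the two ends of the path at ωB97M-V/def2-TZVP//B3LYP-D3(BJ)/def2-SVP in the gas phase. The path shows a reaction energy of -19.1 kcal/mol in electronic energy between the minima at the two ends of the path at B3LYP-D3(BJ)/def2-SVP in the gas phase.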